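Note to self, bonds to track in `C[C:7](=[S:5])[O:3][c:2]1ccccc1-c1cccnc1>>C[C:7]([S:5][c:2]1ccccc1-c1cccnc1)=[O:3]`: C2-S5 forms and C2-O3 breaks. O3-C7 rises to a double bond and C7-S5 drops to a single bond. C2 belongs to a benzene ring, and the ring carbon next to C2 bears a pyridine ring. As drawn, from left to right, this step is a 1,3 shift of an aryl group from oxygen to sulfur in O-aryl thiono compounds.

How high is the saddle point between these two structures? Which number gets called the barrier, once zero-point energy, enthalpy, free energy, low modes and the standard state have each been brought in? What do other levels make of the same geometries? And where does the step end up?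

A convention for these notes: energies are given in electronic energy at ωB97M-V/def2-TZVP//B3LYP-D3(BJ)/def2-SVP in the gas phase and a barrier is counted from the reactant at its lowest located minimum, unless something else is named. Bare electronic energy comes first, and for this saddle point the calculation finds a barrier of 44.3 kcal/mol in electronic energy above the reactant at its lowest located minimum at ωB97M-V/def2-TZVP//B3LYP-D3(BJ)/def2-SVP in the gas phase.

Now up the ladder of energy kinds. With zero-point energy, the computed step has a barrier of 42.7 kcal/mol in electronic energy with zero-point energy above the reactant at its lowest located minimum at ωB97M-V/def2-TZVP//B3LYP-D3(BJ)/def2-SVP in the gas phase. Worth writing down beside it: the barrier, counted from the reactant at its lowest located minimum, falls by 1.6 kcal/mol when electronic energy with zero-point energy takes the place of electronic energy at B3LYP-D3(BJ)/def2-SVP in the gas phase. Enthalpy is the next rung, and there the step has a barrier of 42.6 kcal/mol in enthalpy above the reactant at its lowest located minimum at ωB97M-V/def2-TZVP//B3LYP-D3(BJ)/def2-SVP in the gas phase. Its companion figure: the barrier, counted from the reactant at its lowest located minimum, falls by 1.7 kcal/mol when enthalpy takes the place of electronic energy at B3LYP-D3(BJ)/def2-SVP in the gas phase. Then free energy, where the calculation arrives at a barrier of 42.9 kcal/mol in free energy (harmonic, 1 atm) above the reactant at its lowest located minimum at ωB97M-V/def2-TZVP//B3LYP-D3(BJ)/def2-SVP in the gas phase. Again the companion: the barrier, counted from the reactant at its lowest located minimum, falls by 1.4 kcal/mol when free energy (harmonic, 1 atm) takes the place of electronic energy at B3LYP-D3(BJ)/def2-SVP in the gas phase.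

The treatment of low modes after Grimme gives each vibration an entropy between that of a harmonic oscillator and that of a free rotor, closer to the rotor the softer the vibration, while zero-point energy and enthalpy stay harmonic. With that treatment the step has a barrier of 42.7 kcal/mol in free energy (low modes after Grimme, 1 atm) above the reactant at its lowest located minimum at ωB97M-V/def2-TZVP//B3LYP-D3(BJ)/def2-SVP in the gas phase. Beside it, the barrier, counted from the reactant at its lowest located minimum, falls by 1.6 kcal/mol when free energy (low modes after Grimme, 1 atm) takes the place of electronic energy at B3LYP-D3(BJ)/def2-SVP in the gas phase.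

The standard state is the last rung. The harmonic treatment then has a barrier of 42.9 kcal/mol in free energy (harmonic, 1 M) above the reactant at its lowest located minimum at ωB97M-V/def2-TZVP//B3LYP-D3(BJ)/def2-SVP in the gas phase. For the companion figure, the barrier, counted from the reactant at its lowest located minimum, falls by 1.4 kcal/mol when free energy (harmonic, 1 M) takes the place of electronic energy at B3LYP-D3(BJ)/def2-SVP in the gas phase. Low modes after Grimme give a barrier of 42.7 kcal/mol in free energy (low modes after Grimme, 1 M) above the reactant at its lowest located minimum at ωB97M-V/def2-TZVP//B3LYP-D3(BJ)/def2-SVP in the gas phase. Once more the companion: the barrier, counted from the reactant at its lowest located minimum, falls by 1.6 kcal/mol when free energy (low modes after Grimme, 1 M) takes the place of electronic energy at B3LYP-D3(BJ)/def2-SVP in the gas phase.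

Next the geometries stay put and only the method changes. Keeping the structures of the saddle point and of the minima on both sides as B3LYP-D3(BJ)/def2-SVP gave them, the barrier in electronic energy above the reactant at its lowest located minimum in the gas phase is 42.1 kcal/mol at B3LYP-D3(BJ)/def2-SVP, 41.6 kcal/mol at B3LYP/6-31G(d), 48.2 kcal/mol at M06-2X/6-31G(d), 46.5 kcal/mol at ωB97X-D/def2-SVP and 44.3 kcal/mol at ωB97M-V/def2-TZVP. Now one comparison at a time, all against the method behind the geometries. In the first, in electronic energy in the gas phase, the change from B3LYP-D3(BJ)/def2-SVP to B3LYP/6-31G(d)//B3LYP-D3(BJ)/def2-SVP moves the barrier, counted from the reactant at its lowest located minimum, by 0.5 kcal/mol: the two values count as about the same. In the second, in electronic energy in the gas phase, the change from B3LYP-D3(BJ)/def2-SVP to M06-2X/6-31G(d)//B3LYP-D3(BJ)/def2-SVP raises the barrier, counted from the reactant at its lowest located minimum, by 6.1 kcal/mol. In the third, in electronic energy in the gas phase, the change from B3LYP-D3(BJ)/def2-SVP to ωB97X-D/def2-SVP//B3LYP-D3(BJ)/def2-SVP raises the barrier, counted from the reactant at its lowest located minimum, by 4.4 kcal/mol.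

Last, where the step leads. The path has a reaction energy of -9.0 kcal/mol in electronic energy between the minima at the two ends of the path at B3LYP-D3(BJ)/def2-SVP in the gas phase. It also has a reaction energy of -10.4 kcal/mol in electronic energy between the minima at the two ends of the path at ωB97M-V/def2-TZVP//B3LYP-D3(BJ)/def2-SVP in the gas phase.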